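`CC(C)/[N:8]=[C:4](\C)[N-:6][N+:7]#[C:2]c1ccc(F)cc1`

No bond has to be broken and one has to be made, C2-N8, in the step `CC(C)/[N:8]=[C:4](\C)[N-:6][N+:7]#[C:2]c1ccc(F)cc1>>CC(C)[n:8]1[c:4](C)[n:6][n:7][c:2]1-c1ccc(F)cc1`. The step drawn here, read from left to right, is a ring closure of an N-imidoyl nitrile imine to a 4H-1,2,4-triazole. The reactant is an open chain of five reacting atoms, N8, C4, N6, N7 and C2 in that sequence, with a formal negative charge on N6 and a formal positive charge on N7. N8 carries an isopropyl group and is joined to C4 by a double bond. C4 carries a methyl group and a single bond to N6. N7 is joined to C2 by a triple bond, and C2 carries a para-fluorophenyl group. N8 and C2 are the two ends of the chain, and C2-N8 joins them. The new bond closes a five-membered ring, and the product carries no formal charge. The triple bond C2-N7 and the double bond C4-N8 of the reactant become ring bonds of the product, and N6-C4 gains double-bond character. N8 now bears the isopropyl group, C4 and C2, and C2 bears the para-fluorophenyl group, N7 and N8. B3LYP-D3(BJ)/def2-SVP, gas phase, for energies, geometries and harmonic frequencies alike; in this class one molecule passes through the saddle point, and both barriers count from the reactant at its lowest located minimum. At absolute zero the vibrations still hold energy, the zero-point energy; its change up to the saddle point corrects the electronic barrier. A correction of -0.4 kcal/mol leads from this step's barrier of 4.3 kcal/mol in electronic energy to 3.9 kcal/mol with zero-point energy. The class is counted over 65 steps: their median correction is -0.5 kcal/mol, and four in five of them fall between -0.6 kcal/mol and -0.4 kcal/mol; the step told here lies at the upper end of that range. On a further step of the class take 0.5 kcal/mol off the electronic barrier and keep a margin of 0.1 kcal/mol: that held in at least four of five counted steps. For this step the median correction gives 3.8 kcal/mol, the computed barrier 3.9 kcal/mol: a gap of 0.1 kcal/mol, inside the margin.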